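What could the forecaster see? It saw the structures and the two bonds that change. It saw no number of the calculation.

The step as drawn is `S(=O)(=O)(c1cc(Cl)ccc1)n1c([c:9](nc1CCCC)[Cl:3])[C@H]1NC(=O)NC(=C1C(=O)OCC)C.[NH:8]1CCCC1>>[c:9]1(nc(n(c1[C@@H]1C(=C(C)NC(=O)N1)C(=O)OCC)S(=O)(c1cccc(Cl)c1)=O)CCCC)[NH+:8]1CCCC1.[Cl-:3]`.

What happens here is an attack of a neutral amine on a chlorine-bearing heteroaryl carbon.

What do the drawn structures hold? C9 belongs to a five-membered ring with two nitrogens, and it bears Cl3. One ring nitrogen carries a sulfonyl group, and the carbon between the ring nitrogens carries a butyl chain. The ring carbon next to C9 carries a six-membered ring with a urea unit and an ethyl ester. N8 sits in the five-membered ring of the pyrrolidine and bears one hydrogen. C9-N8 forms and C9-Cl3 breaks. In the product N8 bears a hydrogen and a positive charge, and chloride stands apart as an anion.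

What should the barrier depend on? The forecaster reasoned that charge must separate with nothing around the pair to ease it, and it judged this the main cost. It expected the disturbed ring to add to that cost. It expected the ring nitrogen and the arylsulfonyl group to moderate the barrier. It thought the urea hydrogen and the hydrogen on N8 could ease the departure of chloride.

What should the transition state look like? The forecaster thought an addition intermediate unlikely. It pictured a single, rather late transition state. It expected the new bond to be largely formed, though longer than a normal one. It expected the carbon-chlorine bond to be strongly stretched.

Now the calculation. A neural network potential named OrbMol v2 produced the geometries and energies. Here the scale is gas-phase electronic energy, from the two partners' complex, if nothing else is said.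

How high does the barrier lie? The calculation gives a barrier of 29.5 kcal/mol. The blind forecast of 36.0 kcal/mol for the barrier turned out 6.5 kcal/mol too high. The path was followed from a single initial conformer.

What does the step as a whole yield? It comes with a reaction energy of -14.4 kcal/mol between the path's two minima, the products staying together as an ion pair.

What of the bonding at the saddle point? The charges and the Wiberg bond orders come from GFN2-xTB. The optimised structure carries a bond order of 0.50 for C9-N8 at the transition state and a bond order of 0.76 for C9-Cl3.

How long is the new bond? The computed structures show C9-N8 at 1.44 Å at the end of the path, beside a C9-N8 separation of 1.80 Å in the transition state. The guess of 1.65 Å for C9-N8 proved 0.15 Å too short.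

And the bond that breaks? The reactant has C9-Cl3 measuring 1.71 Å at the reactant end, beside a C9-Cl3 distance of 1.91 Å at the saddle. The guess of 2.25 Å for C9-Cl3 came out 0.34 Å too long. The potential mimics ωB97M-V/def2-TZVPD. A fit to DFT on similar steps lowered the energy of the saddle point by three tenths of a kcal/mol.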